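`[H]/[N:7]=[C:9](/CC)C[CH:5](C)[C:6](C)=O`

The bonds C5-C9 and C6-N7 have to be made and the bond C5-C6 has to be broken in `[H]/[N:7]=[C:9](/CC)C[CH:5](C)[C:6](C)=O>>CC[C:9]1([NH:7][C:6](C)=O)C[CH:5]1C`: what does this step do to its atoms, and what barrier does the calculation give it?

In this step a carbon-carbon bond forms, a carbon-nitrogen bond forms, a carbon-carbon bond breaks and a carbon-nitrogen double bond becomes a single bond; the steps of its class, steps that start from one molecule, taken from a public data set and computed anew, all share this pattern of bonds between the same elements. In the steps of one class the same bonds change and the same ones share an atom; the members have at most 10 non-hydrogen atoms.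

The reactant is an open-chain molecule that holds an imine and a ketone. C9 is the imine carbon: it carries an ethyl group, a methylene group and the double bond to N7, and N7 bears one hydrogen. The methylene group links C9 to C5, a carbon with one hydrogen and one methyl group. C5 is also bonded to C6, the ketone carbon, which carries a methyl group and the carbonyl oxygen. N7 and C6 stand at the two ends of the chain that runs from C6 through C5, the methylene carbon and C9 to N7. In the step, C5-C9 forms, C5-C6 breaks, C6-N7 forms and C9-N7 drops to a single bond. At the saddle point the reacting atoms C5, C6, N7 and C9 form a ring of four atoms. The product is a cyclopropane: the new bond C5-C9 closes a ring of three carbons, with the methylene carbon as the third member. On this ring C9 now bears the ethyl group and N7, and C5 bears the methyl group and one hydrogen. N7, with its one hydrogen, is now the nitrogen of an amide whose carbonyl carbon is C6.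

Electronic energies in the gas phase, barriers from the minimum at the reactant end of the path; both levels on geometries from B3LYP-D3(BJ)/def2-SVP.

From M06-2X/def2-TZVP to ωB97M-V/def2-TZVP this step's barrier goes from 76.1 kcal/mol to 77.2 kcal/mol: by +1.1 kcal/mol. For that change the class's median is +0.7 kcal/mol over 101 steps computed alike; eight of ten lie between -1.2 kcal/mol and +2.2 kcal/mol; this step lies inside that span. A median move of +0.7 kcal/mol is less than the scatter around it: the allowance counts for more than the median; the barrier at ωB97M-V/def2-TZVP of a next step computed alike is estimated by its barrier at M06-2X/def2-TZVP with the class's median added, give or take 1.9 kcal/mol: in the class itself that held for eight of ten or more of the steps. 1.1 kcal/mol is this step's miss with nothing added, 0.4 kcal/mol its miss with the median added (76.1 kcal/mol gives 76.8 kcal/mol, against 77.2 kcal/mol at ωB97M-V/def2-TZVP); the second is within the allowance. This step is one of the 101 steps counted.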